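`C=C/[CH:6]=[N+:1](/C)[O-:5].C1COC([C:2]#[N:7])O1>>C=C[C@@H:6]1[N:1](C)[O:5][C:2](C2OCCO2)=[N:7]1`

`C=C/[CH:6]=[N+:1](/C)[O-:5].c1coc([C:2]#[N:7])n1>>C=C[C@@H:6]1[N:1](C)[O:5][C:2](c2ncco2)=[N:7]1`

The two reactions drawn here belong to one class: read from left to right, each is a 1,3-dipolar cycloaddition of a nitrone to a cyano group.

A single change separates the two structures: the group bonded to the cyano carbon is a 1,3-dioxolan-2-yl ring in the 1,3-dioxolan-2-yl member and an oxazol-2-yl ring in the oxazol-2-yl member. The 1,3-dioxolan-2-yl ring is saturated, and two oxygen atoms flank the ring carbon that carries the cyano group. The oxazol-2-yl ring has two double bonds, and one oxygen atom and one nitrogen atom flank that ring carbon. The nitrone is the same in both members: C6 carries a vinyl group and a hydrogen atom and is double-bonded to N1, while N1 bears a methyl group and O5. N1 has a formal positive charge and O5 a formal negative charge. In the cyano group, C2 is triply bonded to N7. Two bonds form in each member, C6-N7 and O5-C2. C6-N1 drops to a single bond, and N7-C2 drops to a double bond. C2 is one end of the new O5-C2 bond, so the varied group sits directly on a reacting atom. Each product is a neutral five-membered ring of O5, N1, C6, N7 and C2, with the methyl group on N1 and the vinyl group on C6.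

At 1.0 kcal/mol or less a gap counts as too close to call; one set of geometries, from B3LYP-D3(BJ)/def2-SVP, serves both levels; the barriers are told in electronic energy, in the gas phase; the zero of both barriers is the separated molecules.

The barriers at B3LYP-D3(BJ)/def2-SVP are 9.8 kcal/mol for the 1,3-dioxolan-2-yl member and 11.6 kcal/mol for the oxazol-2-yl member; between the two lies a gap of 1.8 kcal/mol, the 1,3-dioxolan-2-yl member being the lower.

At ωB97M-V/def2-TZVP one finds a barrier of 11.8 kcal/mol for the 1,3-dioxolan-2-yl member and of 12.6 kcal/mol for the oxazol-2-yl member; with 0.8 kcal/mol between the two, the barriers are too close to call.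

The change from B3LYP-D3(BJ)/def2-SVP to ωB97M-V/def2-TZVP moves the 1,3-dioxolan-2-yl member's barrier by +2.0 kcal/mol and the oxazol-2-yl member's by +1.0 kcal/mol; the gap, the oxazol-2-yl member's barrier less the 1,3-dioxolan-2-yl member's, goes from +1.8 kcal/mol to +0.8 kcal/mol: a move of 1.0 kcal/mol.

Taking the counted pairs of the class together, 36 pairs of 31 reactions, a barrier's move has a median size of 3.1 kcal/mol, a gap's move one of 0.6 kcal/mol, and eight of ten gaps move by no more than 0.8 kcal/mol; counted over the 26 pairs whose gap is called at B3LYP-D3(BJ)/def2-SVP: the same order at ωB97M-V/def2-TZVP in 22, the other order in none, too close to call in 4; the count holds this pair too.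

If a further pair of this class is in question, the gap at B3LYP-D3(BJ)/def2-SVP stands for the gap at ωB97M-V/def2-TZVP, give or take 0.8 kcal/mol in eight cases of ten; the barriers themselves move at least twice as far: 3.1 kcal/mol in the median against 0.6 kcal/mol; these numbers are on the change of level alone, not on how true either level is.

The gap of this pair moves by 1.0 kcal/mol, which lies beyond the 0.8 kcal/mol of eight in ten; the order of the two is called at B3LYP-D3(BJ)/def2-SVP and too close to call at ωB97M-V/def2-TZVP.

How often such an estimate holds was counted on some computed cases of the class; for further cases it may hold less often.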